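What does the step `[N-:2]=[N+:3]=[O:8].C1CC([C:6]2=[CH:4]CCCC2)C1>>C1CC([C@@:6]23CCCC[C@@H:4]2[N:2]=[N:3][O:8]3)C1` cost, and what does its transition state look like?

The forecaster's first thought on seeing the two structures was that the three-atom chain N2, N3, O8 would be a weak partner, reluctant to bend. Let us pause there and read the drawing with care.

As drawn, from left to right, this step is a 1,3-dipolar cycloaddition of nitrous oxide to an alkene.

Partner A is `[N-:2]=[N+:3]=[O:8]`, which bears N2, N3 and O8, and partner B is `[CH:4]1=[C:6](C2CCC2)CCCC1`, which bears C4 and C6.

In partner B the double bond joins C4 and C6 inside a six-membered ring. C4 carries one hydrogen, and C6 carries the cyclobutyl group. In the product O8-C6 and N2-C4 are new bonds, while O8-N3 drops to a single bond and C6-C4 drops to a single bond, so a five-membered ring closes through N2, N3, O8, C6 and C4. A double bond between N2 and N3 stands in that ring.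

With that drawing in mind, go back to the reasoning. The forecaster reasoned that the three alkyl substituents would make the alkene nucleophilic and N2 the electrophilic end of the chain. It expected the less substituted carbon C4 to attack N2, with C6 and its alkyl groups bearing the positive character that would develop. The forecaster thought that O8 would be the less electrophilic end, so O8-C6 should trail N2-C4. It expected N2-C4 to be clearly the shorter contact at the transition state, with O8-C6 noticeably longer. The forecaster argued that the alkyl groups should ease the barrier somewhat, while the need to bend the chain should give part of that gain back. The forecaster judged the bonds at the saddle point still long, and it concluded that the transition state would stand at a central position.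

Let us take your question in turn, geometry at the start and energy at the end. The path has a single stage. The saddle point carries a single imaginary frequency of 434i cm-1, and of the stretching of the two forming bonds in the imaginary mode, O8-C6 makes up 41%.

Take the oxygen end of the new ring. The calculation finds O8-C6 at 2.12 Å at the transition state. The forecast of 2.45 Å for O8-C6 turned out 0.33 Å too long.

Now the nitrogen end, where the optimised structure has N2-C4 at 2.01 Å. The forecast of 2.10 Å for N2-C4 turned out 0.09 Å too long, which counts as a hit. For scale, the closed ring has O8-C6 at 1.46 Å at the product end of the path and N2-C4 at 1.48 Å.

Lengths are one way to follow a bond; for the other way, the bond orders are of Wiberg's kind, in the IAO basis and the charges are IAO charges, at B3LYP-D3(BJ)/def2-SVP. The two forming bonds show an O8-C6 bond order of 0.29 at the transition state and an N2-C4 bond order of 0.45. Inside the partners the calculation has an O8-N3 bond order of 1.38, a C6-C4 bond order of 1.42 and an N2-N3 bond order of 2.07. As for the distance covered, O8-C6 has covered 33% of the way to its product bond order, and N2-C4 has covered 46% of the way to its product bond order. On average the two forming bonds stand at 40% of their change in bond order. The blind forecast that the transition state would be central does not hold: the saddle point is early.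

Charge moves across as well: partner A has taken up 0.22 e of charge at the transition state, and partner B has given up 0.22 e of charge at the transition state.

Now the energy, and here a word on conventions helps: unless something else is named, barriers are counted from the complex of the two partners and given in electronic energy, in the gas phase, at B3LYP-D3(BJ)/def2-TZVP//B3LYP-D3(BJ)/def2-SVP. Begin with what it costs to bring the partners into the shape they have at the saddle point. The 36.5 kcal/mol of electronic energy to distort partner A, the 11.0 kcal/mol of electronic energy to distort partner B and the electronic interaction energy of -24.7 kcal/mol between them add up to the barrier of 22.8 kcal/mol in electronic energy above the separated molecules at B3LYP-D3(BJ)/def2-SVP in the gas phase.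

Between the two ends of the step the calculation sets a 0.0 kcal/mol reaction energy in electronic energy between the minima at the two ends of the path at B3LYP-D3(BJ)/def2-TZVP//B3LYP-D3(BJ)/def2-SVP in the gas phase.

That leaves the climb you asked about, which comes out as a 29.9 kcal/mol barrier in electronic energy above the complex of the two partners at B3LYP-D3(BJ)/def2-TZVP//B3LYP-D3(BJ)/def2-SVP in the gas phase. The blind forecast of 26.0 kcal/mol for the barrier in electronic energy above the complex of the two partners at B3LYP-D3(BJ)/def2-TZVP//B3LYP-D3(BJ)/def2-SVP in the gas phase turned out 3.9 kcal/mol too low. On the same geometries the more reliable ωB97M-V/def2-TZVP gives this step a barrier of 32.1 kcal/mol above the complex of the two partners and a reaction energy of -9.5 kcal/mol.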